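The question is which number "the barrier" of this step is, counted from where and at which level of theory.

In the reactant `CO[C:1](=[O:8])[N-:4][N+:6]#[C:5]c1cccc(F)c1`, C1 carries the methoxy group and the carbonyl oxygen O8. C1 is also bonded to N4, which bears the formal negative charge. N4 is bonded to N6, which bears the formal positive charge and is triply bonded to C5. C5 carries a phenyl ring with a fluorine in the meta position. So the chain runs from O8 through C1, N4 and N6 to C5, and its two ends are O8 and C5.

The product `CO[c:1]1[o:8][c:5](-c2cccc(F)c2)[n:6][n:4]1` holds a five-membered ring. The ring is made up of C1, O8, C5, N6 and N4. The methoxy group stays on C1, and the fluorinated phenyl ring stays on C5. One bond is drawn as new, C5-O8.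

The step drawn here, read from left to right, is a ring closure of an N-acyl nitrile imine to a 1,3,4-oxadiazole.

The ring closes through the carbonyl oxygen of the alkoxycarbonyl group on nitrogen, not through that group's alkoxy oxygen.

How high does the saddle point of this closure stand above the reactant? From which minimum does the count start? What do other levels give on the same geometries, and how far do they move the number? And where does the step end?

Unless the sentence names something else, read every energy as electronic energy at ωB97M-V/def2-TZVP on geometries from B3LYP-D3(BJ)/def2-SVP in the gas phase and every barrier as measured from the reactant at its lowest located minimum. The calculation gives this closure a barrier that comes to 9.4 kcal/mol above the reactant at its lowest located minimum, in electronic energy at ωB97M-V/def2-TZVP//B3LYP-D3(BJ)/def2-SVP in the gas phase.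

The starting point of the count comes next. This step has one reactant molecule and no second partner, so there is no complex to count from. The minimum at the reactant end of the path is a starting point of its own. For the same saddle point, the path then carries a barrier that comes to 9.3 kcal/mol above the minimum at the reactant end of the path, in electronic energy at ωB97M-V/def2-TZVP//B3LYP-D3(BJ)/def2-SVP in the gas phase.

The level of theory is the remaining thing to vary, with the structures held as they are. Keeping the structures of the saddle point and of the minima on both sides as B3LYP-D3(BJ)/def2-SVP gave them, the barrier in electronic energy above the reactant at its lowest located minimum in the gas phase is 11.5 kcal/mol at B3LYP-D3(BJ)/def2-SVP, 10.6 kcal/mol at B3LYP/6-31G(d), 11.7 kcal/mol at M06-2X/6-31G(d), 11.7 kcal/mol at ωB97X-D/def2-TZVP and 9.4 kcal/mol at ωB97M-V/def2-TZVP.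

Each of these levels can also be set against the level that produced the geometries. With B3LYP-D3(BJ)/def2-SVP as the reference, B3LYP/6-31G(d)//B3LYP-D3(BJ)/def2-SVP moves the barrier, counted from the reactant at its lowest located minimum, by no more than 0.9 kcal/mol, in electronic energy in the gas phase: the two values count as about the same. Likewise, with B3LYP-D3(BJ)/def2-SVP as the reference, M06-2X/6-31G(d)//B3LYP-D3(BJ)/def2-SVP moves the barrier, counted from the reactant at its lowest located minimum, by no more than 0.2 kcal/mol, in electronic energy in the gas phase: the two values count as about the same. In the same way, with B3LYP-D3(BJ)/def2-SVP as the reference, ωB97X-D/def2-TZVP//B3LYP-D3(BJ)/def2-SVP moves the barrier, counted from the reactant at its lowest located minimum, by no more than 0.2 kcal/mol, in electronic energy in the gas phase: the two values count as about the same.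

What remains is where the step leads, the product with C5-O8 in place. The step carries a -18.9 kcal/mol reaction energy between the minima at the two ends of the path, in electronic energy at B3LYP-D3(BJ)/def2-SVP in the gas phase. The path shows a -27.4 kcal/mol reaction energy between the minima at the two ends of the path, in electronic energy at ωB97M-V/def2-TZVP//B3LYP-D3(BJ)/def2-SVP in the gas phase.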